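Study notes, one step. Groups at the reacting atoms as drawn in `C[c:7]1nc[cH:1][n:4][n:3]1.c1csc([C:2]#[CH:9])c1>>C[c:7]1nc[cH:1][cH:9][c:2]1-c1cccs1.[N:4]#[N:3]`: a methyl group on C7, one hydrogen on C1, a thiophene ring on C2, one hydrogen on C9. The step drawn here, read from left to right, is a Diels-Alder reaction of a triazine or pyridazine with an alkyne in which dinitrogen leaves in the same kinetic step. From the saddle point the path followed at this level leads down to the aromatic ring and dinitrogen and passes the bicyclic adduct's geometry without stopping at a minimum. The left side has two molecules. One is a methyl-substituted triazine, `C[c:7]1nc[cH:1][n:4][n:3]1`, a six-membered ring with three nitrogens, in which N3 and N4 are bonded to each other. The other is a thiophene carrying a terminal alkyne, `[CH:9]#[C:2]c1cccs1`; C2 is the alkyne carbon bonded to the thiophene ring, and C9 is the terminal one. The right side also has two molecules: a pyridine, `C[c:7]1nc[cH:1][cH:9][c:2]1-c1cccs1`, and dinitrogen, `[N:4]#[N:3]`, made of N3 and N4. Two bonds are new on the product side: C7-C2 and C1-C9. Two are gone: C7-N3 and N4-C1. The pairing as drawn joins the substituted alkyne carbon C2 to the methyl-bearing C7, and the terminal C9 to C1. In the pyridine, the methyl group and the thiophene ring stand on neighbouring ring atoms. C2-C9, drawn triple on the left, is a ring bond of the pyridine on the right; N3-N4, a ring bond of the triazine on the left, is the triple bond of dinitrogen on the right. C2 takes the ring position of N3, and C9 that of N4. Each reaction energy is the difference between the separate, relaxed molecules of the two sides: what the product side has, less what the reactant side has; the class is one in which two molecules become two others; a single level serves throughout, B3LYP-D3(BJ)/def2-SVP in the gas phase, for geometries and harmonic frequencies too. This step has an electronic reaction energy of -95.5 kcal/mol; with zero-point energy it stands at -94.3 kcal/mol: a correction of +1.2 kcal/mol. The correction is a change in zero-point energy, the energy that every vibration keeps even at absolute zero: the product side's less the reactant side's. Across all classes, over 2,071 computed steps in which two molecules become two others (none larger than 23 non-hydrogen atoms), +1.2 kcal/mol is the median correction, and from -0.2 kcal/mol to +1.8 kcal/mol lie four in five; for a similar step of a class not counted here: add 1.2 kcal/mol to its electronic reaction energy; margin 1.4 kcal/mol. A step run backwards has the opposite correction, though, so that estimate holds only for steps like those counted. Among 156 counted steps of this class the median correction is +1.0 kcal/mol; +0.6 kcal/mol to +1.4 kcal/mol holds four in five; this step's own correction lies inside that range. For a further step of the class: add 1.0 kcal/mol to its electronic reaction energy to obtain the one with zero-point energy; margin 0.4 kcal/mol (how far that range reaches from its median); both margins are on the correction between the two kinds of energy, neither on the level's own error. For this step the coarser estimate, -94.3 kcal/mol, meets the computed value to the tenth. Worked with the class's median, -95.5 kcal/mol plus 1.0 kcal/mol comes to -94.5 kcal/mol, 0.2 kcal/mol from the computed -94.3 kcal/mol, inside the class's margin of 0.4 kcal/mol; on this step the rule by the count of molecules is the closer of the two.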